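Which bonds have to be made and which broken? Read them off the labels in the reaction as drawn: `CC(C)/[N:4]=[C:9](\C)[N-:2][N+:6]#[C:8]C>>CC(C)[n:4]1[c:8](C)[n:6][n:2][c:9]1C`. As drawn, from left to right, this step is a ring closure of an N-imidoyl nitrile imine to a 4H-1,2,4-triazole. One bond forms, C8-N4, and none breaks. What does the reactant look like? It is an open chain of five atoms, running N4, C9, N2, N6, C8, neutral overall, with a formal negative charge on N2 and a formal positive charge on N6. You find N4 double-bonded to C9, and C8 triple-bonded to N6. What sits on these atoms? N4 carries an isopropyl group, C8 carries a methyl group, and C9 carries a second methyl group. And what happens to the drawn bonds along the chain? C8-N6 drops to a double bond, C9-N4 drops to a single bond, and N2-C9 rises to a double bond. The product is a ring of five atoms, and you draw it with no formal charges at all, with N4 standing between C8 and C9. Barriers are heights above the reactant at its lowest located minimum; every structure stays as optimised in the gas phase; a solvent model changes the energy alone; barriers are told in electronic energy, at B3LYP-D3(BJ)/def2-SVP. This step's barrier stands at 4.6 kcal/mol in the gas phase and at 5.2 kcal/mol in a conductor-like polarizable continuum model of acetonitrile; that makes a shift of +0.6 kcal/mol. Looking at all 44 counted steps of this class, the shift of the barrier has +0.9 kcal/mol as its median and +0.3 kcal/mol to +1.4 kcal/mol as the span of eight in ten; this step, itself counted, lies within that span. If a further step of this class is in question, the estimate of the barrier in the conductor-like model of acetonitrile is the value in the gas phase plus 0.9 kcal/mol, in most cases within 0.6 kcal/mol, the span's greatest distance from the median; that margin is on the change of medium alone; the margin of this class is larger than half of its median shift (0.6 kcal/mol against 0.9 kcal/mol): in eight of ten counted steps the barrier shifts the same way, by +0.3 kcal/mol at one end and +1.4 kcal/mol at the other. This step's barrier by the rule is 4.6 kcal/mol plus 0.9 kcal/mol, which is 5.5 kcal/mol, beside 5.2 kcal/mol computed in the conductor-like model of acetonitrile; the two lie 0.3 kcal/mol apart, inside the margin; had nothing been added, 0.6 kcal/mol would lie between the two.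

How often such an estimate holds was counted on some computed cases of the class; for further cases it may hold less often.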